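What barrier does the addition below carry, and how far does that figure vary across the settings computed? In `Br[C:5]#[N+:1][O-:4].N#CCOC(=O)[CH:2]=[CH2:8]>>N#CCOC(=O)[C@@H:2]1[C:5](Br)=[N:1][O:4][CH2:8]1`, bromine sits on C5, the carbon end of the chain C5, N1, O4, and O4 is the oxygen end, with a formal plus charge on N1 and a formal minus charge on O4. The other partner is an acrylate ester: the ester group sits on C2, one end of the carbon-carbon double bond, and C8 is the bare methylene end. The cyano group is attached through a methylene to the ester oxygen, and no bond at it changes. Neither C5 nor O4 carries a hydrogen; C2 carries one and C8 two.

The product shows which ends meet: C5 is joined to C2, and O4 is joined to C8. Both new bonds belong to this one step, and no hydrogen moves. Bromine stays on C5. The ring of the product runs C2, C5, N1, O4, C8 and back to C2, with bromine and the ester group on neighbouring ring atoms. As drawn, C5-N1 is triple in the reactant and double in the product, and C2-C8 drops to a single bond. C2 ends up with four different groups: hydrogen, the ester group, C5 and C8. In the calculation the saddle point between the two partners and this product has the ester carbonyl s-cis to the reacting C2-C8 double bond, and at that point the reacting atoms form a ring of five atoms. What remains is the height of that saddle point and how far it depends on the setting.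

Each number in a solvent rests on single points at the gas-phase geometries, in electronic energy at B3LYP-D3(BJ)/def2-SVP, and is set against the gas phase; the barrier is counted from the complex of the two partners; up to 0.5 kcal/mol counts as about the same. For this addition the calculation finds a barrier of 10.7 kcal/mol in the gas phase. With the conductor-like model, acetonitrile leaves the barrier unchanged to the tenth of a kcal/mol; toluene leaves it unchanged to the tenth of a kcal/mol: both count as about the same as in the gas phase. With SMD, acetonitrile lowers the barrier by 0.2 kcal/mol; toluene raises it by 0.1 kcal/mol: both count as about the same as in the gas phase. The conductor-like model and SMD lie within 0.5 kcal/mol of each other in the barrier, for each solvent. The charges are IAO charges. The labelled atoms are C5, N1 and O4 of the bromine-bearing partner and C2 and C8 of the ester-bearing partner; at them C5-C2 and O4-C8 form, C2-C8 drops to a single bond, and C5-N1 is triple in the reactant and double in the product. The labelled atoms bear 0.22 e less charge, whatever its sign, at the transition state than at the reactant end of the path. In every 100 steps computed alike whose labelled atoms bear over 0.10 e less charge, signs aside, at the transition state, acetonitrile in the conductor-like model lowers the barrier in 31, raises it in 33 and leaves it about the same in 36: this step belongs to the 36 with about the same barrier; in SMD acetonitrile leaves this step's barrier about the same.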